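The forecaster reasoned at first sight that this pair of molecules would be electronically mild. The step in question is `C=C[N:8]=[N+:2]=[N-:4].c1cc([C:3]#[CH:5])co1>>C=C[n:8]1[n:2][n:4][c:3](-c2ccoc2)[cH:5]1`. The step drawn here, read from left to right, is a 1,3-dipolar cycloaddition of an azide to an alkyne. Partner A is `C=C[N:8]=[N+:2]=[N-:4]`, which bears N2, N4 and N8, and partner B is `[CH:5]#[C:3]c1ccoc1`, which bears C3 and C5.

What do the drawings say before any energy enters? Partner A carries a vinyl group on N8, and N4 is the terminal nitrogen of the chain N8, N2, N4. Partner B carries a furan ring on C3, while C5 is the terminal alkyne carbon with its hydrogen. Two bonds must form, N8-C5 and N4-C3. The product holds a five-membered ring of three nitrogens and two carbons, with the vinyl group on one ring nitrogen and the furan ring on a ring carbon.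

How high should the climb be? The forecaster expected the vinyl group to conjugate only weakly with the azide. It reasoned that the furan ring would be an electron-rich donor into the alkyne that would do little to activate it. The forecaster concluded that no strong electronic acceleration should help the step. It argued that in the gas phase two molecules brought into one tight arrangement should pay an entropic penalty. The forecaster inferred a free energy barrier from these considerations.

How should the two new bonds compare at the transition state? The forecaster mistook N4 for the more nucleophilic end, which in an azide is the substituted nitrogen, here N8. It reasoned that the donor furan ring on C3 would make N4-C3 form more reluctantly and leave it the longer of the two. The forecaster expected N8-C5 to be somewhat shorter at the unsubstituted C5.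

And what should the transition state look like as a whole? The forecaster reasoned that the strongly exergonic closure of the triazole ring should place it early. The alkyne and the azide should be only mildly distorted at that point.

What does the calculation say of the climb? Here the level is ωB97M-V/def2-TZVP//B3LYP-D3(BJ)/def2-SVP in the gas phase, energies are told in free energy (low modes after Grimme, 1 atm) and a barrier is measured from the separated molecules, save where something else is named. The path runs in one stage. Its transition state carries a single imaginary frequency of 368i cm-1. For the climb to that structure the calculation yields a barrier of 33.6 kcal/mol at ωB97M-V/def2-TZVP//B3LYP-D3(BJ)/def2-SVP in the gas phase, in free energy (low modes after Grimme, 1 atm), above the separated molecules. The blind forecast of 25.0 kcal/mol for the barrier in free energy (low modes after Grimme, 1 atm) above the separated molecules at ωB97M-V/def2-TZVP//B3LYP-D3(BJ)/def2-SVP in the gas phase proved 8.6 kcal/mol too low.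

Next come the lengths at that saddle point. The optimised structure has an N8-C5 distance of 2.19 Å at the transition state. The forecast of 2.14 Å for N8-C5 proved 0.05 Å too short, which counts as a hit. The other new bond has an N4-C3 distance of 2.21 Å. The forecast of 2.28 Å for N4-C3 proved 0.07 Å too long, which counts as a hit. On the product side of the path the ring shows an N8-C5 distance of 1.37 Å at the product end of the path and an N4-C3 distance of 1.37 Å.

Which frontier pairing lies closer? Partner A has the HOMO of partner A at -6.6 eV at B3LYP-D3(BJ)/def2-SVP and the LUMO of partner A at -1.1 eV at B3LYP-D3(BJ)/def2-SVP. Partner B has the HOMO of partner B at -6.4 eV at B3LYP-D3(BJ)/def2-SVP and the LUMO of partner B at -0.5 eV at B3LYP-D3(BJ)/def2-SVP. The gap from the HOMO of partner B to the LUMO of partner A at B3LYP-D3(BJ)/def2-SVP, 5.3 eV, is smaller than the gap from the HOMO of partner A to the LUMO of partner B at B3LYP-D3(BJ)/def2-SVP, 6.1 eV.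

Two terms need fixing for what comes next: by bond order is meant the Wiberg bond order in the IAO basis, by charge the IAO charge, at B3LYP-D3(BJ)/def2-SVP. How does charge move between the partners at the saddle point? Partner A has taken up 0.03 e of charge at the transition state, and partner B has given up 0.03 e of charge at the transition state. The calculation sets N8 with a charge of -0.25 e at the reactant end of the path beside N8 with a charge of -0.16 e at the transition state. For the alkyne end it sets C5 with a charge of -0.23 e at the reactant end of the path beside C5 with a charge of -0.18 e at the transition state.

What separates the two ends of the step? The step as a whole carries a -54.0 kcal/mol reaction energy at ωB97M-V/def2-TZVP//B3LYP-D3(BJ)/def2-SVP in the gas phase, in free energy (low modes after Grimme, 1 atm), between the separate, relaxed molecules of the two sides.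

How far have the forming bonds come at the transition state? The saddle point has a bond order of 0.27 for N8-C5 at the transition state and a bond order of 0.28 for N4-C3. The same structure holds a bond order of 2.13 for N2-N4 and a bond order of 2.47 for C5-C3. The two forming bonds have made 22% of their change in bond order on average. The calculation assigns a synchronicity of 1.00 at the transition state, and N8-C5 and N4-C3 are about equally far along at the transition state. N8-C5 makes up 33% of the stretching of the two forming bonds in the imaginary mode, and N4-C3 makes up 67% of the stretching of the two forming bonds in the imaginary mode. The blind forecast that the transition state would be early holds: this is an early transition state.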